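On seeing the structures the forecaster thought of a carbon-nitrogen-sulfur dipole meeting an alkene. The step in question is `CCOC(=O)[C:2]#[N+:7][S-:6].C[C:4](C)=[CH:8]CC#N>>CCOC(=O)[C:2]1=[N:7][S:6][C@@H:8](CC#N)[C:4]1(C)C`. As drawn, from left to right, this step is a 1,3-dipolar cycloaddition of a nitrile sulfide to an alkene. Partner A is `CCOC(=O)[C:2]#[N+:7][S-:6]`, which bears C2, S6 and N7, and partner B is `C[C:4](C)=[CH:8]CC#N`, which bears C4 and C8.

Start with what the drawing shows. C2 carries the ester group and is triply bonded to N7, and N7 is bonded to S6. C4 carries two methyl groups and is doubly bonded to C8, which carries the cyanomethyl group and one hydrogen. Two bonds form, C2-C4 and S6-C8. C4-C8 drops to a single bond, and C2-N7 is drawn double in the product. The product holds a five-membered ring, with the ester group on the ring carbon that is doubly bonded to nitrogen and the cyanomethyl group on the ring carbon bonded to sulfur.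

The forecaster reasoned that the ester group should make C2 the electrophilic end of the dipole. It reasoned that the two methyl groups on C4 should make C8 the nucleophilic end of the alkene. The forecaster judged that this pairing should be a mismatch, with C2 asked to bond to the fully substituted C4 and sulfur taking C8. The forecaster argued that the mismatch should raise the barrier. It argued that the two methyl groups around the forming C2-C4 bond should raise it as well. It thought the cyanomethyl group on C8 would be mostly a spectator. The forecaster assumed that sulfur forms long bonds and that S6-C8 should therefore be the longer forming bond. It expected C2-C4 to sit somewhat shorter. The forecaster pictured a strongly exothermic ring closure with both forming bonds still long at the transition state. From this it concluded that the transition state would be early.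

Now to the calculation. Energies are given in electronic energy at ωB97M-V/def2-TZVP//B3LYP-D3(BJ)/def2-SVP in the gas phase, unless something else is named, and a barrier is counted from the separated molecules. In the calculation, the path runs in one stage. Across the whole step stands a -56.2 kcal/mol reaction energy in electronic energy between the separate, relaxed molecules of the two sides at ωB97M-V/def2-TZVP//B3LYP-D3(BJ)/def2-SVP in the gas phase.

What does reaching the saddle point cost each partner? The electronic distortion energy of partner B at B3LYP-D3(BJ)/def2-SVP in the gas phase, 8.4 kcal/mol, is smaller than that of partner A, 16.2 kcal/mol. The 16.2 kcal/mol of electronic energy to distort partner A, the 8.4 kcal/mol of electronic energy to distort partner B and the electronic interaction energy of -19.8 kcal/mol between them add up to the barrier of 4.8 kcal/mol in electronic energy above the separated molecules at B3LYP-D3(BJ)/def2-SVP in the gas phase. How high is the saddle point on the reference energies? The step faces a barrier of 9.8 kcal/mol in electronic energy above the separated molecules at ωB97M-V/def2-TZVP//B3LYP-D3(BJ)/def2-SVP in the gas phase. The blind forecast of 22.0 kcal/mol for the barrier in electronic energy above the separated molecules at ωB97M-V/def2-TZVP//B3LYP-D3(BJ)/def2-SVP in the gas phase was 12.2 kcal/mol too high.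

How long are the forming bonds at that point? The optimised structure has C2-C4 at 2.26 Å at the transition state, and the forecast of 2.30 Å for C2-C4 was 0.04 Å too long, which counts as a hit. The sulfur end of the ring has S6-C8 at 2.72 Å. The forecast of 2.50 Å for S6-C8 was 0.22 Å too short. The finished ring has C2-C4 at 1.54 Å at the product end of the path and S6-C8 at 1.85 Å.

How far have the bonds come at the saddle point? By bond order is meant the Wiberg bond order in the IAO basis, by charge the IAO charge, at B3LYP-D3(BJ)/def2-SVP. The bond order of C2-C4 at the transition state, 0.29, and that of S6-C8, 0.26, are about the same. The old framework has C2-N7 with a bond order of 2.10 at the transition state and C4-C8 with a bond order of 1.56. C2-C4 stands at 30% of its change in bond order, and S6-C8 stands at 27% of its change in bond order. The two forming bonds have made 28% of their change in bond order on average. The pair of new bonds shows a synchronicity of 0.95 at the transition state. As for the position of the saddle point on the path, the blind forecast that the transition state would be early holds: the saddle point is early.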